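`CC[C:3]#[N+:1][CH2-:4].C1C[CH:9]=[CH:8]O1>>CC[C:3]1=[N:1][CH2:4][C@@H:8]2OCC[C@H:9]12`

`[CH:3]#[N+:1][CH2-:4].C1C[CH:9]=[CH:8]O1>>C1C[C@@H:9]2[CH:3]=[N:1][CH2:4][C@@H:8]2O1`

Each of the two reactions drawn here, read from left to right, is a 1,3-dipolar cycloaddition of a nitrile ylide to an alkene.

The single change between the two structures sits on C3: the ethyl member carries an ethyl group on that carbon, the hydrogen member a hydrogen atom. Everything else in the drawings is identical. In both members the ylide is a chain of three atoms, C3, N1 and C4, with the positive charge drawn on N1 and the negative charge on the methylene carbon C4. The alkene partner is a five-membered cyclic ether with one carbon-carbon double bond. That double bond is C9-C8, and C8 is the carbon bonded to the ring oxygen. Two bonds form in each reaction: C3-C9 and C4-C8. C9-C8 drops to a single bond. In the product C3 is joined to N1 by a double bond, where the ylide shows a triple bond. The group that varies stands directly on C3, an atom that gains a bond. Each product is a bicycle of two fused five-membered rings, one holding the oxygen and the other the nitrogen. The ethyl group stays on C3 in the ethyl member's product, and the hydrogen stays there in the hydrogen member's product.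

For either member a barrier is the height above the separated molecules; each structure is optimised at B3LYP-D3(BJ)/def2-SVP, and the harmonic frequencies are computed on it at the same level; the level and the medium stay the same throughout: B3LYP-D3(BJ)/def2-SVP, in the gas phase; two barriers that lie 1.0 kcal/mol or less apart count as too close to call; for the free energies every molecule counts as an ideal gas at 1 atm and 298.15 K; from two separated molecules a barrier in free energy also counts the free motion that is lost when the two move as one at the saddle point, which the electronic energy leaves out.

For the ethyl member the barrier in electronic energy is 5.8 kcal/mol, for the hydrogen member it is 7.5 kcal/mol: the two lie 1.7 kcal/mol apart, and the ethyl member has the lower barrier.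

The ethyl member's barrier stands at 19.1 kcal/mol and the hydrogen member's at 20.8 kcal/mol in free energy: the two lie 1.7 kcal/mol apart, and the ethyl member has the lower barrier.

The ethyl member's barrier moves by +13.3 kcal/mol from electronic energy to free energy, the hydrogen member's by +13.3 kcal/mol: taken as the hydrogen member's barrier less the ethyl member's, the gap is +1.7 kcal/mol before the change and after, the same to the tenth.

Taking the counted pairs of the class together, 128 pairs of 130 reactions, a barrier's move has a median size of 13.2 kcal/mol, a gap's move one of 0.3 kcal/mol, and eight of ten gaps move by no more than 0.7 kcal/mol; 94 of the pairs have a gap that is called in electronic energy: in free energy the order is kept in 92 of these, turned round in none and too close to call in 2; this pair is one of those counted.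

As for a further pair of this class, the gap in electronic energy stands for the gap in free energy, give or take 0.7 kcal/mol in eight cases of ten; a barrier by itself moves by 13.2 kcal/mol in the median, at least twice as far as a gap (0.3 kcal/mol); these numbers leave aside how near the harmonic treatment comes to the truth.

With 0.0 kcal/mol, the move of this pair's gap lies within the allowance of 0.7 kcal/mol; the pair's order holds: the ethyl member has the lower barrier in electronic energy and in free energy.

How often such an estimate holds was counted on some computed cases of the class; for further cases it may hold less often.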